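Which bonds have to be made and broken in `C[C@H:5]1[CH:4]=[C:1](C(F)F)[CH2:8][S:7]1(=O)=O>>C/[CH:5]=[CH:4]/[C:1](C(F)F)=[CH2:8].O=[S:7]=O`?

Two bonds have to break, C5-S7 and C8-S7, and both of them end at the sulfur atom.

As drawn, from left to right, this step is a cheletropic loss of sulfur dioxide from a 3-sulfolene to a diene.

Let us read the reactant, `C[C@H:5]1[CH:4]=[C:1](C(F)F)[CH2:8][S:7]1(=O)=O`, atom by atom. It is a five-membered ring of S7, C5, C4, C1 and C8. S7 bears two oxygens, each drawn with a double bond, and it is joined to the ring carbons C5 and C8. C5 carries a methyl group and one hydrogen, and it is the one stereocentre drawn in the molecule. C4 carries one hydrogen and is doubly bonded to C1. C1 carries the difluoromethyl group. C8 is a methylene carbon that links C1 to S7.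

Now to what is made. Every pair of carbons that is bonded in the product is already bonded in the ring, so this step joins no atoms that were apart. What it makes are double bonds along the existing carbon chain. C5-C4 rises to a double bond, C1-C8 rises to a double bond, and C4-C1 drops to a single bond. No bond within the methyl group or the difluoromethyl group changes.

The carbon product is the open-chain diene `[CH2:8]=[C:1](/[CH:4]=[CH:5]/C)C(F)F`. Its new double bonds are a trans one between C5 and C4, with the methyl group on C5, and a terminal one between C1 and C8, with C8 now a methylene end. C5 is a stereocentre no longer. S7 keeps both of its oxygens and stands in sulfur dioxide, `O=S=O`.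

Counted from the reactant at its lowest located minimum; in this class one molecule passes through the saddle point; all at B3LYP-D3(BJ)/def2-SVP, geometries and harmonic frequencies too, as an ideal gas at 298.15 K and 1 atm. From electronic to Gibbs free energy a barrier adds three changes: zero-point energy, thermal enthalpy, and entropy times minus the temperature. In electronic energy 19.2 kcal/mol, in free energy 16.0 kcal/mol: this reaction's correction comes to -3.2 kcal/mol. The entropy term alone comes to -1.4 kcal/mol: a single molecule keeps its translation and nearly all its rotation on the way to the saddle point. Four in five of 488 counted reactions of the class show a correction from -3.3 kcal/mol to -1.8 kcal/mol, median -2.6 kcal/mol; here it lies inside that range. A margin of 0.8 kcal/mol around the electronic barrier less 2.6 kcal/mol took in at least four in five of these reactions: keep it for a further reaction. What the median correction gives here, 16.6 kcal/mol, misses the computed 16.0 kcal/mol by 0.6 kcal/mol: inside the margin. With the geometries unchanged, a better level, ωB97M-V/def2-TZVP, gives this step an electronic barrier of 32.5 kcal/mol.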